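What happens to the bonds when these two molecules meet, and how high is the barrier?

Look first at the drawn reaction: `Fc1cc(F)cc([C:3]#[CH:4])c1.C[BH:7]C>>C[B:7](C)/[CH:4]=[CH:3]/c1cc(F)cc(F)c1`. Partner A is `[CH:4]#[C:3]c1cc(F)cc(F)c1`, which bears C3 and C4, and partner B is `C[BH:7]C`, which bears B7 and H7. C3 carries a phenyl ring with two fluorine atoms on it, and C4 is the end of the alkyne, with one hydrogen of its own. B7 carries two methyl groups besides H7. As drawn, from left to right, this step is a hydroboration of an alkyne by a free monomeric borane, boron and hydrogen adding to one side over four centres. Two bonds form, C4-B7 and C3-H7, and one breaks, B7-H7, while the C4-C3 triple bond becomes a double bond.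

That leaves several questions. Where do the three bonds stand at the saddle point? Which partner gives electrons? What does each partner pay to reach that shape? How high is the barrier, and where does the step end?

Take the geometry. The optimised saddle point has lengths of 1.82 Å for C4-B7 and 1.97 Å for C3-H7 and 1.23 Å for B7-H7 at the transition state. The same structure has a single imaginary frequency of 223i cm-1. To follow the bonds and the electrons, one convention is needed: bond orders are Wiberg bond orders in the IAO basis and charges are IAO charges, at B3LYP-D3(BJ)/def2-SVP.

Which of the two new bonds has come further? C4-B7 is further along than C3-H7 at the transition state. Here C4-B7 stands at 44% of its change in bond order at the transition state, and C3-H7 stands at 8% of its change in bond order. And the bond that breaks? B7-H7 stands at 16% of its change in bond order. Over the whole step, the three forming and breaking bonds have made 23% of their change in bond order on average, and this is an early transition state.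

Now the electrons. Partner B carries a charge of 0.22 e on B7 at the reactant end of the path and a charge of 0.04 e on B7 at the transition state. In partner A, the calculation has a charge of -0.01 e on C3 at the reactant end of the path and a charge of 0.11 e on C3 at the transition state.

Energies come in next. The setting, unless another is named: free energy (low modes after Grimme, 1 M), ωB97M-V/def2-TZVP//B3LYP-D3(BJ)/def2-SVP, the gas phase, with a barrier measured from the complex of the two partners. What does bending each partner into shape cost? The electronic distortion energy of partner B at B3LYP-D3(BJ)/def2-SVP in the gas phase, 17.0 kcal/mol, is larger than that of partner A, 5.9 kcal/mol. Once both are bent, the calculation finds an electronic interaction energy of -21.0 kcal/mol between the two distorted partners at the transition state at B3LYP-D3(BJ)/def2-SVP in the gas phase.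

How high is the barrier, then? The calculation gives a barrier of 9.6 kcal/mol above the complex of the two partners, in free energy (low modes after Grimme, 1 M) at ωB97M-V/def2-TZVP//B3LYP-D3(BJ)/def2-SVP in the gas phase. And where does the step end? It closes with a reaction energy of -43.9 kcal/mol between the minima at the two ends of the path, in free energy (low modes after Grimme, 1 M) at ωB97M-V/def2-TZVP//B3LYP-D3(BJ)/def2-SVP in the gas phase.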